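Five atoms make up the ring in which the bonds change, and the reaction as drawn shows which ones: `C[C:8]#[N+:1][O-:7].C[CH:6]=[O:5]>>C[C:8]1=[N:1][O:7][C@@H:6](C)[O:5]1`. As drawn, from left to right, this step is a 1,3-dipolar cycloaddition of a nitrile oxide to a carbonyl group. On the left, `C[C:8]#[N+:1][O-:7]` offers the chain C8, N1, O7, with a methyl group on C8, a formal plus charge on N1 and a formal minus charge on O7. Its partner `C[CH:6]=[O:5]` offers the pair C6 and O5, with a methyl group and a hydrogen on C6. Two new bonds close the ring: C8-O5 forms, and O7-C6 forms. O5-C6 drops to a single bond. C8-N1, drawn triple on the left, is drawn double on the right, and both formal charges are gone.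

A chemist planning this step has three plain questions. How high is the saddle point between these two ends? From which starting point is that height counted? Does the height move when the method changes?

For the numbers, here the level is ωB97M-V/def2-TZVP//B3LYP-D3(BJ)/def2-SVP in the gas phase, energies are told in electronic energy and a barrier is measured from the separated molecules, save where something else is named. The step carries a barrier that comes to 10.6 kcal/mol above the separated molecules, in electronic energy at ωB97M-V/def2-TZVP//B3LYP-D3(BJ)/def2-SVP in the gas phase.

The two molecules can also meet in a complex, and that complex is a starting point of its own. The same saddle point then carries a barrier that comes to 16.5 kcal/mol above the complex of the two partners, in electronic energy at ωB97M-V/def2-TZVP//B3LYP-D3(BJ)/def2-SVP in the gas phase. How far apart do the two starting points lie for the method that built the structures? Counted from the complex of the two partners the barrier in electronic energy at B3LYP-D3(BJ)/def2-SVP in the gas phase is 7.8 kcal/mol higher than counted from the separated molecules. Keep basis-set superposition in mind: with a double-zeta basis, partners that sit close use each other's basis functions, so the complex and the saddle point both come out a few kcal/mol too low relative to the separated molecules.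

Now the method, with the structures left alone. Keeping the structures of the saddle point and of the minima on both sides as B3LYP-D3(BJ)/def2-SVP gave them, the barrier in electronic energy above the separated molecules in the gas phase is 9.3 kcal/mol at B3LYP-D3(BJ)/def2-SVP, 10.8 kcal/mol at PBE0-D3(BJ)/def2-TZVP, 12.2 kcal/mol at ωB97X-D/def2-SVP, 14.3 kcal/mol at ωB97X-D/def2-TZVP and 10.6 kcal/mol at ωB97M-V/def2-TZVP. Each entry can also be set against the method that built the geometries. One comparison changes both functional and basis set: in electronic energy in the gas phase, the change from B3LYP-D3(BJ)/def2-SVP to PBE0-D3(BJ)/def2-TZVP//B3LYP-D3(BJ)/def2-SVP raises the barrier, counted from the separated molecules, by 1.5 kcal/mol. Another keeps the basis set and changes the functional: in electronic energy in the gas phase, the change from B3LYP-D3(BJ)/def2-SVP to ωB97X-D/def2-SVP//B3LYP-D3(BJ)/def2-SVP raises the barrier, counted from the separated molecules, by 2.9 kcal/mol. With that same functional and the other basis set, in electronic energy in the gas phase, the change from B3LYP-D3(BJ)/def2-SVP to ωB97X-D/def2-TZVP//B3LYP-D3(BJ)/def2-SVP raises the barrier, counted from the separated molecules, by 5.0 kcal/mol.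

Where does the step lead? It leads to the closed ring `C[C:8]1=[N:1][O:7][C@@H:6](C)[O:5]1`, with a methyl group on C8 and a methyl group and a hydrogen on C6. The step has a reaction energy that comes to -26.8 kcal/mol between the minima at the two ends of the path, in electronic energy at B3LYP-D3(BJ)/def2-SVP in the gas phase. The path shows a reaction energy that comes to -35.9 kcal/mol between the minima at the two ends of the path, in electronic energy at ωB97M-V/def2-TZVP//B3LYP-D3(BJ)/def2-SVP in the gas phase.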